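At the reactant end of the path, before any bond has started to change, there are two separate molecules to look at: `O=c1occcc1Cl` and `C#CC(C)=O`. Drawn with its reacting atoms labelled, the whole change is `O=c1o[cH:6][cH:8][cH:5][c:4]1Cl.CC(=O)[C:2]#[CH:9]>>CC(=O)[C:2]1=[CH:9][C@@:4]2(Cl)C(=O)O[C@@H:6]1[CH:8]=[CH:5]2`. The step drawn here, read from left to right, is a Diels-Alder reaction of a 2-pyrone with an alkyne.

Take the pyrone. Its ring has six atoms, five carbons and one oxygen. Walk round it from the carbonyl carbon: next comes the ring oxygen, then C6, C8, C5 and C4, and C4 is bonded back to the carbonyl carbon. As drawn, the ring has double bonds at C4-C5 and C8-C6, with a single bond at C5-C8 joining them. C6 carries a hydrogen and is bonded to the ring oxygen. C4 carries the chlorine and is bonded to the carbonyl carbon. C5 and C8 carry one hydrogen each. So the four-carbon run from C4 to C6 has a different neighbourhood at each end: chlorine and carbonyl carbon at one, hydrogen and ring oxygen at the other.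

The alkyne is a short piece. Its triple bond is C9-C2. C9 is the end carbon and carries a hydrogen, while C2 carries the acetyl group.

Now the bonds. Two bonds form. C4-C9 joins the chlorine-bearing ring carbon to the hydrogen-bearing alkyne carbon, and C6-C2 joins the ring carbon on oxygen to the acetyl-bearing alkyne carbon. Nothing is drawn as breaking outright, but the bonds in between are redrawn. C4-C5 drops to a single bond, C8-C6 drops to a single bond, and C5-C8 rises to a double bond. C9-C2 drops to a double bond.

That gives the product as a bridged bicycle. C4 and C6 are its bridgeheads, and three bridges run between them: the two carbons C9 and C2, the two carbons C5 and C8, and the lactone unit of carbonyl carbon and ring oxygen. The chlorine stays on C4, the hydrogen stays on C6, and the acetyl group stays on C2, now on a carbon of the new alkene. Nothing leaves in this step: every atom of the two starting molecules is still in the product.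

Energies are electronic, at B3LYP-D3(BJ)/def2-SVP in the gas phase, counted from the complex of the two partners; how far a bond has come means the share made of its change in Wiberg bond order between the path's two ends. 21.6 kcal/mol up to the saddle point, -33.3 kcal/mol from end to end of the path. The saddle point has C4-C9 at 2.31 Å (bond order 0.29) and C6-C2 at 2.12 Å (bond order 0.37). There the two forming bonds have come 33% of their way on the mean; in its class, 375 steps computed alike, the median is 33% and eight of ten lie between 31% and 34%: this step lies at that median. These steps split at their median reaction energy, -32.2 kcal/mol: the more downhill half has its saddle points at a median of 32%, the other half at 34%: in this class the bonds have come less far at the saddle points of the more downhill steps; this step is of the more downhill half. Beside two other classes computed alike, from the most downhill on, each with its median reaction energy and the median of how far the bonds have come at its saddle points: a Diels-Alder reaction with an alkyne as the dienophile, 78 steps: -54.9 kcal/mol, 29%; this step's class, 375 steps: -32.2 kcal/mol, 33%; a Diels-Alder reaction of an azine with an alkene, 422 steps: -5.7 kcal/mol, 42%. A next step of this step's class has 2 points to allow for around the class's median: eight of ten or more of its steps keep within that; less far the more downhill that next step is. At the more reliable ωB97M-V/def2-TZVP the median reaction energy for the Diels-Alder reaction of an azine with an alkene would be about -12 kcal/mol in place of -5.7 kcal/mol.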